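`C/[CH:6]=[CH:7]/OC(F)(F)F.Fc1c(F)c(F)c([C:8](=[O:2])[O:3][OH:10])c(F)c1F`

I start with the groups on the reacting atoms. C6 carries a methyl group. C7 carries an oxygen, and that oxygen carries a trifluoromethyl group. C6 and C7 share the double bond. In the other molecule, C8 carries a pentafluorinated ring, a double bond to O2 and a single bond to O3. O3 is bonded to O10, and O10 carries H10. Here is the step as drawn: `C/[CH:6]=[CH:7]/OC(F)(F)F.Fc1c(F)c(F)c([C:8](=[O:2])[O:3][OH:10])c(F)c1F>>C[C@@H:6]1[C@@H:7](OC(F)(F)F)[O:10]1.Fc1c(F)c(F)c([C:8]([OH:2])=[O:3])c(F)c1F`.

The step drawn here, read from left to right, is an epoxidation of an alkene by a peracid (the Prilezhaev reaction).

Now I read off the changes. C6-O10 and C7-O10 form, so O10 bridges C6 and C7. H10-O2 forms. O10-H10 and O10-O3 break. C6-C7 drops to a single bond. O3-C8 rises to a double bond, and C8-O2 drops to a single bond.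

What should happen? The forecaster reasoned that the oxygen on C7 would feed the double bond. It reasoned that the fluorinated ring would make O10 strongly electrophilic. The forecaster argued that both effects should lower the barrier, and that the trifluoromethyl group would blunt the donation. The forecaster reasoned that the peroxide stretch would activate O10, and that the shift of H10 would cost almost nothing once O10 had begun to move. It expected carbon-oxygen bond formation to lead, with the shift of H10 finishing past the saddle point. One transition state and no intermediate should mark the path. The forecaster reasoned that a strongly exothermic step would need only modest progress of the carbon-oxygen bonds, so the saddle should sit early.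

Now I walk the path. Here the level is B3LYP-D3(BJ)/def2-SVP in the gas phase, energies are told in electronic energy and a barrier is measured from the complex of the two partners, save where something else is named. The bond orders are of Wiberg's kind, in the IAO basis and the charges are IAO charges.

I watch O10 and H10. At 3% of the stretch of the path in which the bonds change, the electronic energy at B3LYP-D3(BJ)/def2-SVP in the gas phase is 7.6 kcal/mol above the complex of the two partners, with C6-O10 at 2.33 Å (bond order 0.07), C7-O10 at 2.49 Å (0.05), H10-O2 at 1.76 Å (0.09), O10-H10 at 0.99 Å (0.76), O10-O3 at 1.52 Å (0.87).

Where does the transition state lie? 34% of the stretch of the path in which the bonds change lies before the transition state.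

How high is it? The calculation gives a 24.9 kcal/mol barrier at ωB97M-V/def2-TZVP//B3LYP-D3(BJ)/def2-SVP in the gas phase, in electronic energy, above the complex of the two partners. Beside it stands a 15.3 kcal/mol barrier at B3LYP-D3(BJ)/def2-SVP in the gas phase, in electronic energy, above the complex of the two partners. The blind forecast of 12.0 kcal/mol for the barrier in electronic energy above the complex of the two partners at B3LYP-D3(BJ)/def2-SVP in the gas phase was 3.3 kcal/mol too low.

I take the position of the saddle next. The blind forecast that the transition state would be early holds: judged by how far the bond changes have come at the transition state, 26% on average (under 40% early, over 60% late), the transition state is early; the per cent of the stretch says where it lies on the way, which is another measure.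

Do the bonds change together or one after the other? The blind forecast that the path would run in one stage holds: along the path the bonds change in one stage. I settle the sequence now. The forecast that C6-O10 would change before O10-H10 along the path holds: along the path C6-O10 changes before O10-H10. On the two carbons, along the path C6-O10 changes before C7-O10. At the peroxide, along the path O10-O3 changes before O10-H10. For H10, along the path H10-O2 and O10-H10 change together.

I return to O10 and H10. At 50% of the stretch of the path in which the bonds change, the electronic energy at B3LYP-D3(BJ)/def2-SVP in the gas phase is 12.7 kcal/mol above the complex of the two partners, with C6-O10 at 1.81 Å (bond order 0.54), C7-O10 at 2.09 Å (0.34), H10-O2 at 1.66 Å (0.16), O10-H10 at 1.03 Å (0.70), O10-O3 at 2.00 Å (0.30).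

From the point at 50% of that stretch the energy has 74.8 kcal/mol yet to fall to the minimum at the product end of the path. The step as a whole has a -62.1 kcal/mol reaction energy at B3LYP-D3(BJ)/def2-SVP in the gas phase, in electronic energy, between the minima at the two ends of the path.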